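Which bonds have to be made and broken in `Cl/[CH:6]=[CH:5]\[CH:2]=[CH2:3].N#C[C:4]#[CH:1]>>N#C[C:4]1=[CH:1][CH2:3][CH:2]=[CH:5][C@@H:6]1Cl`?

Two new bonds have to be made, C3-C1 and C6-C4, and what gives way elsewhere is bond order: every atom stays joined to the neighbours it started with. As drawn, from left to right, this step is a Diels-Alder reaction with an alkyne as the dienophile.

Start with the left-hand molecule, `[CH2:3]=[CH:2]/[CH:5]=[CH:6]\Cl`. It is a chain of four carbons, running C3, C2, C5, C6, with double bonds at C3-C2 and C5-C6 and a single bond at C2-C5. Its two ends differ. C3 is a methylene end with two hydrogens, and C6 carries one hydrogen and a chlorine atom. Across C5-C6, the chlorine and C2 are drawn cis to each other.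

The right-hand molecule, `[CH:1]#[C:4]C#N`, is the alkyne, with its triple bond at C1-C4. Its two ends differ as well: C1 carries one hydrogen, and C4 carries the cyano group.

The labels fix how the ends pair up. The methylene end C3 is joined to C1, the alkyne carbon with the hydrogen, and the chlorine-bearing end C6 is joined to C4, the alkyne carbon with the cyano group. At the saddle point, the reacting atoms form a ring of six atoms.

In the chain, C3-C2 drops to a single bond, C5-C6 drops to a single bond, and C2-C5 rises to a double bond. In the alkyne, C1-C4 drops from a triple to a double bond.

The product, `N#C[C:4]1=[CH:1][CH2:3][CH:2]=[CH:5][C@@H:6]1Cl`, holds one new six-membered carbon ring, closed by C3-C1 and C6-C4. C6 is now a stereocentre bearing chlorine and hydrogen, drawn as one configuration, and C4 bears the cyano group on a ring double bond.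

Counted from the separated molecules; in this class two molecules meet at the saddle point; all at B3LYP-D3(BJ)/def2-SVP, geometries and harmonic frequencies too, as ideal gases at 298.15 K and 1 atm each. The Gibbs free energy of activation is the electronic barrier plus the changes in zero-point energy and thermal enthalpy, plus the entropy term, which is minus the temperature times the change in entropy. In electronic energy 18.7 kcal/mol, in free energy 31.0 kcal/mol: this reaction's correction comes to +12.3 kcal/mol. By itself the entropy term is +12.1 kcal/mol: two molecules that moved freely are one unit at the saddle point, and that motion is now vibration. Four in five of 78 counted reactions of the class show a correction from +11.3 kcal/mol to +12.6 kcal/mol, median +12.2 kcal/mol; here it lies inside that range. A margin of 0.9 kcal/mol around the electronic barrier plus 12.2 kcal/mol took in at least four in five of these reactions: keep it for a further reaction. For this reaction the sum is 30.9 kcal/mol, the computed barrier 31.0 kcal/mol: a gap of 0.1 kcal/mol, inside the margin. B3LYP-D3(BJ)/def2-SVP puts this step's electronic barrier too low: on the same geometries ωB97M-V/def2-TZVP gives 26.0 kcal/mol.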